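Which bonds change, and between which named atoms, in the step `[CH3:4][OH:6].c1cc(C[CH:7]=[O:3])ccn1>>[CH2:4]=[O:6].c1cc(C[CH2:7][OH:3])ccn1`? The step drawn here, read from left to right, is an uncatalysed transfer of two hydrogens from an alcohol to a carbonyl group. On the left, C4 is the carbon of methanol, `[CH3:4][OH:6]`: it bears three hydrogens, H4 among them, and O6, which carries H6. The other reactant, `[O:3]=[CH:7]Cc1ccncc1`, is an aldehyde. Its carbonyl carbon C7 has a double bond to O3, one hydrogen, and a methylene group as its neighbour. That methylene group links C7 to a pyridine ring, at the ring carbon opposite the ring nitrogen. H4 passes from C4 to C7: H4-C4 breaks and H4-C7 forms. H6 passes from O6 to O3: O6-H6 breaks and H6-O3 forms. C4-O6 rises to a double bond, and C7-O3 drops to a single bond. The products are formaldehyde, `[CH2:4]=[O:6]`, and the alcohol `[OH:3][CH2:7]Cc1ccncc1`, in which C7 carries two hydrogens, the former H4 among them, and O3 carries the former H6. The barriers told here are electronic energies, all at B3LYP-D3(BJ)/def2-SVP; nothing was optimised in a solvent model: the gas-phase geometries are kept, and the energy in such a model is computed on them as they are; a barrier is counted from the separated molecules. This step's barrier is 20.9 kcal/mol in the gas phase and 22.8 kcal/mol in a conductor-like polarizable continuum model of acetonitrile: the change of medium shifts the barrier by +1.9 kcal/mol. Taking the 249 counted steps of the class together, the barrier shifts by a median of +2.4 kcal/mol, in eight of ten steps by +1.7 kcal/mol to +3.0 kcal/mol; this step, itself counted, lies within that span. If a further step of this class is in question, add 2.4 kcal/mol to the value in the gas phase, and the result estimates that step's barrier in the conductor-like model of acetonitrile; the margin that goes with the estimate is 0.7 kcal/mol (so far does the span reach from its median); that margin is on the change of medium alone. With this step's own numbers the rule reads 20.9 kcal/mol plus 2.4 kcal/mol, or 23.3 kcal/mol; in the conductor-like model of acetonitrile the calculation finds 22.8 kcal/mol, a distance of 0.5 kcal/mol, inside the margin; had nothing been added, 1.9 kcal/mol would lie between the two. B3LYP-D3(BJ)/def2-SVP puts this step's gas-phase barrier too low: on the same geometries ωB97M-V/def2-TZVP gives 29.6 kcal/mol.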